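The groups on and next to the reacting atoms can be read off the drawn reaction, `O=[N+]([O-])c1ccc([C:9]#[N+:1][CH2-:4])cc1.c1coc([C:7]#[CH:2])c1>>O=[N+]([O-])c1ccc([C:9]2=[N:1][CH2:4][CH:2]=[C:7]2c2ccco2)cc1`. As drawn, from left to right, this step is a 1,3-dipolar cycloaddition of a nitrile ylide to an alkyne. The ylide `O=[N+]([O-])c1ccc([C:9]#[N+:1][CH2-:4])cc1` is a chain of three atoms, C9, N1 and C4. C9 carries a benzene ring, which bears a nitro group para to C9, and C9 has no hydrogen. A carbon-nitrogen triple bond joins C9 to N1. N1 has a formal positive charge. C4 is a methylene end with two hydrogens and a formal negative charge. The alkyne `c1coc([C:7]#[CH:2])c1` is terminal: C2 bears one hydrogen, while C7 bears a furan ring, attached through the ring carbon next to the furan oxygen. The benzene ring and the furan ring each stand one bond away from a reacting atom, and the drawn bond changes touch neither ring. Each end of the three-atom chain meets one end of the alkyne. The drawn orientation pairs the two carbons without hydrogen, C9 and C7, and the two carbons with hydrogen, C4 and C2. Two bonds form, C9-C7 and C4-C2, and C7-C2 drops from a triple to a double bond. New in the product `O=[N+]([O-])c1ccc([C:9]2=[N:1][CH2:4][CH:2]=[C:7]2c2ccco2)cc1` is a five-membered ring of C9, N1, C4, C2 and C7. In it C9 bears the nitrophenyl group and a carbon-nitrogen double bond, C7 bears the furan ring, C2 keeps its one hydrogen and C4 its two, and neither N1 nor C4 has a formal charge. Geometries from B3LYP-D3(BJ)/def2-SVP; on them electronic energies in the gas phase, barriers from the separated molecules. -0.2 kcal/mol: by so much this step's barrier moves from M06-2X/def2-TZVP, 6.4 kcal/mol, to ωB97M-V/def2-TZVP, 6.2 kcal/mol. In its class, 50 steps computed alike, the same change comes to -0.3 kcal/mol in the median and to between -0.8 kcal/mol and +0.2 kcal/mol in eight of ten: this step lies inside that span. Between M06-2X/def2-TZVP and ωB97M-V/def2-TZVP the class's median move is small, -0.3 kcal/mol: on a next step of this class computed alike it is the allowance that counts: 0.5 kcal/mol around the barrier at M06-2X/def2-TZVP with the median added, as in eight of ten or more of these steps. For this step too the sum came within the allowance: 6.1 kcal/mol, 0.1 kcal/mol from its barrier at ωB97M-V/def2-TZVP; taken as it is, the barrier at M06-2X/def2-TZVP misses that at ωB97M-V/def2-TZVP by 0.2 kcal/mol; this step is itself among the 50 steps counted.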